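The forecaster had only drawings in hand: the reactant `C=C(C)N[C@@H](C)C=O`, the product `C[C@@H]1N[C@]1(C)CC=O`, and the list of bonds that change between them. It had no geometry of the saddle point and no energy of any kind.

With labels the step is `C[C:7](N[C@@H:8](C)[CH:6]=O)=[CH2:1]>>C[C@:7]1([CH2:1][CH:6]=O)N[C@H:8]1C`. In the reactant C7 and C1 share a double bond, and C8 carries the formyl carbon C6. In the product C6 sits on C1, and C8 and C7 are both members of a three-membered ring with the nitrogen. So C6-C1 forms, C8-C7 forms and C8-C6 breaks, while C7-C1 drops to a single bond. The four reacting carbons make a ring of four atoms at the transition state.

The forecaster reasoned that four electrons spread over a four-centred ring should be hard to rearrange in one smooth motion. It reasoned that the product would also pay for its small ring and for the lost link between the nitrogen and the double bond. On both counts it expected a barrier above that of an ordinary polar addition. The forecaster thought that the formyl group could ease things somewhat by spreading charge while C6 bridges C8 and C1. For the geometry it expected C8-C6 to be clearly stretched, with C6 held between its old and its new partner. It expected C8-C7 to be long still, since the forecaster judged the three-membered ring to be the slowest feature to develop. The forecaster pictured bond loss and bond gain in balance, so it guessed a central transition state.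

Now the geometry of the saddle point. The calculation gives lengths of 1.95 Å for C8-C7 and 1.66 Å for C6-C1 and 1.97 Å for C8-C6 at the transition state. On the two forming bonds, C6-C1 at the transition state, 1.66 Å, is shorter than C8-C7, 1.95 Å.

How far has each bond changed? Here by bond order is meant the Wiberg bond order in the IAO basis, by charge the IAO charge, at B3LYP-D3(BJ)/def2-SVP on the data set's geometries. The calculation finds that C6-C1 has made 74% of its change in bond order at the transition state, and C8-C6 has made 46% of its change in bond order. For the ring-closing bond, C8-C7 has made 30% of its change in bond order. The old double bond shows a C7-C1 bond order of 1.12. Over the set, on average the three forming and breaking bonds stand at 50% of their change in bond order. The charges give C1 with a charge of -0.34 e and C7 with a charge of 0.29 e.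

Next the question of height. For the energies, barriers are counted from the reactant as the data set optimised it on its own; unless something else is named they are given in electronic energy, in the gas phase, at B3LYP-D3/TZVP. The energies are the RGD1 data set's own, at B3LYP-D3/TZVP; the set assigned the saddle point to this reaction with a trained classifier and reports no path followed from it at a DFT level; bond orders and charges are ours, at B3LYP-D3(BJ)/def2-SVP on the data set's geometries. The calculation gives a barrier of 73.3 kcal/mol in electronic energy at B3LYP-D3/TZVP in the gas phase (above the reactant as the data set optimised it on its own). For the balance between the two sides it gives a reaction energy of 14.5 kcal/mol in electronic energy at B3LYP-D3/TZVP in the gas phase (between the molecules of the two sides, each as the data set optimised it on its own). For the back reaction it gives a reverse barrier of 58.8 kcal/mol in electronic energy at B3LYP-D3/TZVP in the gas phase (above the product as the data set optimised it on its own).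

That leaves the four guesses, one at a time. On the ring-closing distance: the blind forecast of 2.10 Å for C8-C7 at the transition state came out 0.15 Å too long, which counts as a hit. On the breaking bond: the forecast of 2.15 Å for C8-C6 came out 0.18 Å too long. On the look of the saddle point: the blind forecast that the transition state would be central holds: this is a central transition state. On the height: the blind forecast of 55.0 kcal/mol for the barrier in electronic energy at B3LYP-D3/TZVP in the gas phase (above the reactant as the data set optimised it on its own) came out 18.3 kcal/mol too low.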